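How do I read this step from its structures, and what can I say about its reaction energy?

Let us start from the drawing: `C/[N+:8]([CH2-:6])=[CH:5]\C#N.C[C:9]#[C:4]C=O>>C[N:8]1[CH2:6][C:4](C=O)=[C:9](C)[C@H:5]1C#N`. As drawn, from left to right, this step is a 1,3-dipolar cycloaddition of an azomethine ylide to an alkyne.

On the left stand two molecules. The ylide carries its formal charges on adjacent atoms: N8 is positive, has a methyl group and is double-bonded to C5, while C6 is a methylene end with the negative charge. C5 bears one hydrogen and the cyano group. The alkyne has the triple bond C9-C4, with a methyl group on C9 and an aldehyde group on C4.

On the right stands one neutral molecule, a five-membered ring with one nitrogen atom in it. Two bonds form, C5-C9 and C6-C4, each between an end of the ylide and an end of the triple bond. The pairing is the one in which the methyl-bearing C9 meets the cyano-bearing C5, and the aldehyde-bearing C4 meets C6. On the product side, C9-C4 is drawn as a double bond and the carbon-nitrogen double bond of the ylide is drawn as a single bond, with the formal charges gone. No pair of atoms bonded on the left is parted on the right. C5 is drawn in the product as a stereocentre with one defined configuration.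

For both reaction energies the reactant side's energy is taken off the product side's: a difference between the separate, relaxed molecules of the two sides; energies, geometries and harmonic frequencies alike come from B3LYP-D3(BJ)/def2-SVP, gas phase; throughout this class two molecules become one. This step's reaction energy is -75.6 kcal/mol in electronic energy and -70.9 kcal/mol with zero-point energy: a correction of +4.7 kcal/mol. Every vibration keeps some energy even at absolute zero, its zero-point energy; one molecule made from two has more vibrations than the two had together. Taking every class together, over 22,029 computed steps in which two molecules become one, none larger than 28 non-hydrogen atoms, the corrections centre on a median of +4.5 kcal/mol, with four in five between +3.4 kcal/mol and +5.6 kcal/mol; for a step whose class is not counted, that gives: electronic reaction energy plus 4.5 kcal/mol, margin 1.1 kcal/mol. That count is mostly of cycloadditions, though, and a whole class of any kind can lie outside its margin. Within the class, over 482 counted steps, the correction has its median at +4.8 kcal/mol; +4.2 kcal/mol to +5.8 kcal/mol holds four of five; this step's own correction lies inside that range. With the class known, add 4.8 kcal/mol to a further step's electronic reaction energy to get the one with zero-point energy, with a margin of 1.0 kcal/mol, as far as that range reaches from the median; the margins told here describe the correction's spread, not the reaction energy's accuracy. For this step the count of molecules alone leads to -71.1 kcal/mol, the calculation to -70.9 kcal/mol: a gap of 0.2 kcal/mol, inside the count's margin of 1.1 kcal/mol. By the class's rule the estimate is -75.6 kcal/mol plus 4.8 kcal/mol, or -70.8 kcal/mol: a gap of 0.1 kcal/mol to the computed -70.9 kcal/mol, inside that rule's margin of 1.0 kcal/mol; on this step the class's rule is the closer of the two.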